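How high is the barrier of this step, and what does its transition state look like: `[H]/N=[C:8](\C)[N:4](C)C(N)N.[H][H]>>[H]/N=[CH:8]\C.C[NH:4]C(N)N`?

Begin with what the forecaster could see, and what not. It saw the structures, the bonds that change, the level and the medium, and it saw no number of the calculation. Partner A is `[H][H]`, which bears Ha and Hb, and partner B is `[H]/N=[C:8](\C)[N:4](C)C(N)N`, which bears N4 and C8. Read partner B atom by atom. C8 bears a methyl group, a double bond to a nitrogen that carries one hydrogen, and N4. N4 bears C8, a methyl group and a carbon with two amino groups and one hydrogen. C8-Hb and N4-Ha form; Ha-Hb and N4-C8 break. The reacting atoms make a ring of four atoms at the transition state. What leaves the step is `[H]/N=[CH:8]\C`, with Hb on C8, and `C[NH:4]C(N)N`, with Ha on N4.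

The forecaster reasoned that Hb would arrive at C8 with hydride-like character and that Ha would arrive at N4 as a proton. The forecaster thought that C8 would be only moderately electrophilic, since the lone pair of N4 should push into the carbon-nitrogen double bond. The forecaster concluded that no strong polarization would help the hydrogen molecule split. The forecaster judged that splitting it across a single bond in a four-membered arrangement would be expensive, and it expected the barrier to show that cost. The forecaster assumed that the methyl groups and the diaminomethyl group would matter little, so that the transition state should look like the generic four-center case. The forecaster reasoned that the step should be roughly balanced in energy, so the transition state should lie near the middle of the path. The forecaster pictured the Ha-Hb bond stretched and both new bonds partly formed. The forecaster expected proton transfer to N4 to run slightly ahead of hydride delivery to C8, which would leave C8-Hb a bit longer than N4-Ha.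

Now to the calculation. The saddle point has a single imaginary frequency of 996i cm-1, and the path runs in one stage. Ha-Hb makes up 65% of the stretching of the four forming and breaking bonds in the imaginary mode, and C8-Hb makes up 26% of the stretching of the four forming and breaking bonds in the imaginary mode. N4-Ha makes up 9% of the stretching of the four forming and breaking bonds in the imaginary mode, and N4-C8 makes up 0% of the stretching of the four forming and breaking bonds in the imaginary mode.

Next comes the height of the climb. Here what follows is electronic energy at ωB97M-V/def2-TZVP on geometries from B3LYP-D3(BJ)/def2-SVP in the gas phase wherever nothing else is named, with each barrier counted from the complex of the two partners. The barrier in electronic energy above the complex of the two partners in the gas phase, always with the saddle point and the minima on both sides as optimised at B3LYP-D3(BJ)/def2-SVP, comes to 61.5 kcal/mol at B3LYP-D3(BJ)/def2-SVP, 65.6 kcal/mol at M06-2X/def2-TZVP and 63.6 kcal/mol at ωB97M-V/def2-TZVP. The blind forecast of 70.0 kcal/mol for the barrier in electronic energy above the complex of the two partners at ωB97M-V/def2-TZVP//B3LYP-D3(BJ)/def2-SVP in the gas phase was 6.4 kcal/mol too high.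

How is that height built up? Take the two partners at the saddle point and look at each on its own, then at the contact between them. The 60.8 kcal/mol of electronic energy to distort partner A, the 18.1 kcal/mol of electronic energy to distort partner B and the electronic interaction energy of -19.4 kcal/mol between them add up to the barrier of 59.5 kcal/mol in electronic energy above the separated molecules at B3LYP-D3(BJ)/def2-SVP in the gas phase. Keep basis-set superposition in mind: with a double-zeta basis, partners that sit close use each other's basis functions, so the complex and the saddle point both come out a few kcal/mol too low relative to the separated molecules. As for the frontier orbitals of the two partners, the gap from the HOMO of partner A to the LUMO of partner B at B3LYP-D3(BJ)/def2-SVP, 12.4 eV, is larger than the gap from the HOMO of partner B to the LUMO of partner A at B3LYP-D3(BJ)/def2-SVP, 7.7 eV.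

Now the geometry of the saddle point, one bond at a time. The optimised structure has a C8-Hb distance of 1.97 Å at the transition state, against a C8-Hb distance of 1.10 Å at the product end of the path. The blind forecast of 1.40 Å for C8-Hb at the transition state was 0.57 Å too short. On the nitrogen side, the structure has an N4-Ha distance of 1.09 Å, against an N4-Ha distance of 1.02 Å at the product end of the path. The blind forecast of 1.30 Å for N4-Ha at the transition state was 0.21 Å too long. The bond being split runs from an Ha-Hb distance of 0.76 Å at the reactant end of the path to an Ha-Hb distance of 1.42 Å at the transition state. The bond that N4 and C8 share runs from an N4-C8 distance of 1.38 Å at the reactant end of the path to an N4-C8 distance of 1.51 Å at the transition state.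

Lengths are one measure, and bond orders are another. For how far each bond has come, charges are IAO charges and bond orders are Wiberg bond orders in the IAO basis, at B3LYP-D3(BJ)/def2-SVP. The bond order of N4-Ha at the transition state, 0.66, is larger than that of C8-Hb, 0.24, and the bond order of N4-C8 at the transition state, 0.88, is larger than that of Ha-Hb, 0.19. C8-Hb stands at 26% of its change in bond order at the transition state, and N4-Ha stands at 71% of its change in bond order. Ha-Hb stands at 81% of its change in bond order, and N4-C8 stands at 25% of its change in bond order. Along the path Ha-Hb and N4-Ha change together. The four forming and breaking bonds have made 51% of their change in bond order on average at the transition state. The blind forecast that the transition state would be central holds: this is a central transition state.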